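How do I follow what happens, bond by bond, when this nitrone meets this alkene?

Let us take it slowly, beginning at the reactant end of the path, with the two molecules as they are drawn. Here is the whole reaction: `COC(=O)C[N+:2](=[CH2:3])[O-:1].O=[N+]([O-])[CH:7]=[CH2:9]>>COC(=O)C[N:2]1[CH2:3][CH2:9][C@@H:7]([N+](=O)[O-])[O:1]1`. As drawn, from left to right, this step is a 1,3-dipolar cycloaddition of a nitrone to an alkene.

Read the left side with care. The nitrone is `COC(=O)C[N+:2](=[CH2:3])[O-:1]`: N2 carries a double bond to the methylene carbon C3, a single bond to the negatively charged O1, and a methylene group joined to the methyl ester group. N2 bears the positive formal charge. The alkene is `O=[N+]([O-])[CH:7]=[CH2:9]`, where C7 carries the nitro group and C9 is the bare methylene end.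

Now read the right side. C3 is bonded to C9 and O1 is bonded to C7, so two bonds form. C3-N2 drops to a single bond, and C9-C7 drops to a single bond. The product holds a ring of five atoms: N2, C3, C9, C7 and O1 in that order, with O1 bonded back to N2. The nitro group stays on C7, and the side chain with the ester stays on N2. The path in the calculation is the endo one, with the nitro group as the reference group. The path runs in one stage.

Two conventions come next. Throughout, energies are given in electronic energy at B3LYP-D3(BJ)/def2-SVP in the gas phase and a barrier is counted from the complex of the two partners, unless something else is named. Also, the charges are IAO charges and the bond orders are of Wiberg's kind, in the IAO basis.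

Put your eye on C3-C9 and O1-C7, the two bonds to be formed: once 2% of the stretch of the path in which the bonds change lies behind, the electronic energy at B3LYP-D3(BJ)/def2-SVP in the gas phase has come to 1.9 kcal/mol above the complex of the two partners; C3-C9 measures 2.60 Å (bond order 0.10), O1-C7 measures 2.53 Å (0.07).

Where does the transition state lie? The transition state comes at 38% of the stretch of the path in which the bonds change. Does that make it early or late? Early or late is judged here by the bond orders: on average the two forming bonds have come 34% of their way at the transition state (early under 40%, late over 60%), which makes it early; the place on the way, in per cent of the stretch, is a second measure. How high is the climb? The calculation finds a barrier of 7.7 kcal/mol in electronic energy above the complex of the two partners at B3LYP-D3(BJ)/def2-SVP in the gas phase. Beside it stands a barrier of 12.1 kcal/mol in electronic energy above the complex of the two partners at ωB97M-V/def2-TZVP//B3LYP-D3(BJ)/def2-SVP in the gas phase.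

Which of the two new bonds has come further at that point? At the transition state, O1-C7 is less advanced than C3-C9. And do the two bonds change together or one after the other? Along the path C3-C9 changes before O1-C7. Where does each of them reach the midpoint of its change? C3-C9 has made half of its change by 40% of the stretch of the path in which the bonds change, and O1-C7 has made half of its change by 67% of that stretch.

Now look once more at C3-C9 and O1-C7: once 51% of the stretch of the path in which the bonds change lies behind, the electronic energy at B3LYP-D3(BJ)/def2-SVP in the gas phase has come to 5.0 kcal/mol above the complex of the two partners; C3-C9 measures 1.83 Å (bond order 0.70), O1-C7 measures 2.16 Å (0.37). At 51% of that stretch the path is not yet at its end: the energy there lies 34.2 kcal/mol above the minimum at the product end of the path. The step as a whole has a reaction energy that comes to -29.2 kcal/mol in electronic energy between the minima at the two ends of the path at B3LYP-D3(BJ)/def2-SVP in the gas phase.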